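The reaction is `CC/[CH:5]=[N+:8](/C)[O-:7].CC/[CH:4]=[CH:9]/C=O>>CC[C@@H:5]1[N:8](C)[O:7][C@H:9](C=O)[C@H:4]1CC`. An ethyl group sits on C5 and a methyl group on N8, and O7 carries the formal negative charge, while N8 carries the formal positive charge. In the other partner, an ethyl group sits on C4 and a formyl group on C9. The new bonds are C5-C4 and O7-C9, and they close a five-membered ring of C5, N8, O7, C9 and C4. As drawn, C5-N8 and C4-C9 each drop to a single bond.

As drawn, from left to right, this step is a 1,3-dipolar cycloaddition of a nitrone to an alkene.

From the structures one would expect a strongly exothermic step, because two pi bonds would be traded for two sigma bonds. The forecaster reasoned that one asynchronous transition state would form both new bonds and that this would ease the climb. The conjugated aldehyde group should lower the energy of the empty pi orbital of the alkene partner and should stabilise the negative charge expected to develop at C9. The forecaster thought the ethyl groups on C5 and C4 would raise the barrier somewhat and would trim the energy released.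

To put numbers on the step, what follows is electronic energy at ωB97M-V/def2-TZVP on geometries from B3LYP-D3(BJ)/def2-SVP in the gas phase, with each barrier counted from the separated molecules, wherever nothing else is named. The optimised saddle point is exo, with the formyl group s-cis to the reacting C4-C9 double bond, and its reacting atoms form a ring of five atoms. It stands at a 13.7 kcal/mol barrier at ωB97M-V/def2-TZVP//B3LYP-D3(BJ)/def2-SVP in the gas phase, in electronic energy, above the separated molecules. On this climb, the blind forecast of 15.0 kcal/mol for the barrier in electronic energy above the separated molecules at ωB97M-V/def2-TZVP//B3LYP-D3(BJ)/def2-SVP in the gas phase turned out 1.3 kcal/mol too high, which counts as a hit.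

The kinds of energy can now be taken in turn. With zero-point energy the figure is a 15.1 kcal/mol barrier at ωB97M-V/def2-TZVP//B3LYP-D3(BJ)/def2-SVP in the gas phase, in electronic energy with zero-point energy, above the separated molecules. The enthalpy of activation is the heat content of the saddle point measured against that of the starting molecules, with vibrational, rotational and translational energy and the pressure-volume term included. For this step the calculation has a 14.5 kcal/mol barrier at ωB97M-V/def2-TZVP//B3LYP-D3(BJ)/def2-SVP in the gas phase, in enthalpy, above the separated molecules. Free energy brings a 28.3 kcal/mol barrier at ωB97M-V/def2-TZVP//B3LYP-D3(BJ)/def2-SVP in the gas phase, in free energy (harmonic, 1 atm), above the separated molecules. The Grimme treatment of the low modes gives a 28.9 kcal/mol barrier at ωB97M-V/def2-TZVP//B3LYP-D3(BJ)/def2-SVP in the gas phase, in free energy (low modes after Grimme, 1 atm), above the separated molecules. A change of standard state leads to a 26.5 kcal/mol barrier at ωB97M-V/def2-TZVP//B3LYP-D3(BJ)/def2-SVP in the gas phase, in free energy (harmonic, 1 M), above the separated molecules. Both changes applied at once give a 27.0 kcal/mol barrier at ωB97M-V/def2-TZVP//B3LYP-D3(BJ)/def2-SVP in the gas phase, in free energy (low modes after Grimme, 1 M), above the separated molecules.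

The count can also begin at the complex that the two partners form. From that start the step has an 18.0 kcal/mol barrier at ωB97M-V/def2-TZVP//B3LYP-D3(BJ)/def2-SVP in the gas phase, in electronic energy, above the complex of the two partners. The corresponding free-energy figure is a 21.3 kcal/mol barrier at ωB97M-V/def2-TZVP//B3LYP-D3(BJ)/def2-SVP in the gas phase, in free energy (harmonic, 1 M), above the complex of the two partners.

What remains is where the step leads. The step has a -27.4 kcal/mol reaction energy at ωB97M-V/def2-TZVP//B3LYP-D3(BJ)/def2-SVP in the gas phase, in electronic energy, between the separate, relaxed molecules of the two sides. The blind forecast of -26.0 kcal/mol for the reaction energy in electronic energy between the separate, relaxed molecules of the two sides at ωB97M-V/def2-TZVP//B3LYP-D3(BJ)/def2-SVP in the gas phase turned out 1.4 kcal/mol too high, which counts as a hit. The path has a -22.8 kcal/mol reaction energy at ωB97M-V/def2-TZVP//B3LYP-D3(BJ)/def2-SVP in the gas phase, in electronic energy, between the minima at the two ends of the path. The same path has a -15.5 kcal/mol reaction energy at B3LYP-D3(BJ)/def2-SVP in the gas phase, in electronic energy, between the minima at the two ends of the path.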